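The bonds that have to be made and broken go by the atom labels of the drawn reaction: `Fc1cc(F)cc([C:9]#[N+:6][S-:1])c1.CS[CH:2]=[CH2:3]>>CS[C@H:2]1[S:1][N:6]=[C:9](c2cc(F)cc(F)c2)[CH2:3]1`. As drawn, from left to right, this step is a 1,3-dipolar cycloaddition of a nitrile sulfide to an alkene. The bonds to make are C9-C3 and S1-C2. C9-N6 drops to a double bond and C3-C2 drops to a single bond; as drawn, no bond breaks outright. In `Fc1cc(F)cc([C:9]#[N+:6][S-:1])c1` the carbon C9 stands on a benzene ring that carries two fluorine atoms, each meta to the ring carbon bearing C9. C9 is triply bonded to N6, which carries a formal positive charge. N6 bears S1, which carries a formal negative charge and has no other neighbour. The reacting chain therefore runs C9, N6, S1, with a carbon at one end and a sulfur at the other. In `[CH2:3]=[CH:2]SC` C2 and C3 are joined by a double bond. C2 bears a methylthio group and one hydrogen, and C3 is the unsubstituted methylene end, with two hydrogens. The drawn pairing puts the methylene end C3 on C9 and the substituted carbon C2 on S1. The product `CS[C@@H:2]1[CH2:3][C:9](c2cc(F)cc(F)c2)=[N:6][S:1]1` holds a new five-membered ring of S1, N6, C9, C3 and C2, and no formal charges remain. In it C2 bears two sulfur atoms, S1 and that of the methylthio group, plus one hydrogen, and is a stereocentre drawn in one configuration. C3 is a ring methylene, C9 keeps the difluorophenyl group, and N6 stays bonded to S1. The geometries come from B3LYP-D3(BJ)/def2-SVP; the barriers, electronic energies in the gas phase, count from the complex of the two partners. The two molecules first bind to a complex that lies 10.3 kcal/mol below them at B3LYP-D3(BJ)/def2-SVP; from the separated molecules the saddle point stands at 0.7 kcal/mol: the barriers here count from the complex, where the climb starts. The depth of the complex is no sharp number here: in a double-zeta basis close partners borrow each other's basis functions, and that lowers both the complex and the transition state by a few kcal/mol against the separated molecules. 11.0 kcal/mol at B3LYP-D3(BJ)/def2-SVP, 14.6 kcal/mol at ωB97M-V/def2-TZVP: this step's barrier moves by +3.6 kcal/mol between the two. For that change the class's median is +2.8 kcal/mol over 667 steps computed alike; eight of ten lie between +1.7 kcal/mol and +4.0 kcal/mol; this step lies inside that span. The barrier at B3LYP-D3(BJ)/def2-SVP with the class's median added came within 1.2 kcal/mol of the barrier at ωB97M-V/def2-TZVP in eight of ten or more of these steps: allow for as much on a next step of the class. For this step too the sum came within the allowance: 13.8 kcal/mol, 0.8 kcal/mol from its barrier at ωB97M-V/def2-TZVP; without the median added the miss is 3.6 kcal/mol; this step is one of the 667 steps counted.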